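Start with the bonds: in `CC[N:4]=[N+:1]=[N-:9].CC(=O)c1ccc([C:5]#[CH:3])cc1>>CC[n:4]1[n:1][n:9][c:5](-c2ccc(C(C)=O)cc2)[cH:3]1` you have to make N4-C3 and N9-C5. Which bonds does the drawing break outright? None: N4, N1 and N9 stay linked in one chain, C3 stays joined to C5, and these five atoms end up in one ring. Now look at what each atom carries. N4 bears the ethyl group, C5 bears the benzene ring with its acetyl group, and C3 keeps its hydrogen. As drawn, from left to right, this step is a 1,3-dipolar cycloaddition of an azide to an alkyne.

So how high is the barrier? And once you have a number, what kind of number is it, counted from where, and how far does it travel when you change the kind of energy, the method or the surroundings?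

The level is ωB97M-V/def2-TZVP//B3LYP-D3(BJ)/def2-SVP in the gas phase, the energies are given in electronic energy and a barrier is counted from the separated molecules, unless something else is named. For this saddle point, the calculation gives a barrier of 19.6 kcal/mol at ωB97M-V/def2-TZVP//B3LYP-D3(BJ)/def2-SVP in the gas phase, in electronic energy, above the separated molecules.

Now go through the kinds of energy, one at a time. Zero-point energy is the vibrational energy that a molecule keeps even in its lowest state. What do you see once it is included? The step then shows a barrier of 20.1 kcal/mol at ωB97M-V/def2-TZVP//B3LYP-D3(BJ)/def2-SVP in the gas phase, in electronic energy with zero-point energy, above the separated molecules. As a shift, going from electronic energy to electronic energy with zero-point energy at B3LYP-D3(BJ)/def2-SVP in the gas phase moves the barrier, counted from the separated molecules, by 0.5 kcal/mol: the two values count as about the same.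

And enthalpy? Here you meet a barrier of 19.8 kcal/mol at ωB97M-V/def2-TZVP//B3LYP-D3(BJ)/def2-SVP in the gas phase, in enthalpy, above the separated molecules. As a shift, going from electronic energy to enthalpy at B3LYP-D3(BJ)/def2-SVP in the gas phase moves the barrier, counted from the separated molecules, by 0.2 kcal/mol: the two values count as about the same.

Next comes free energy, where you have choices to make. Treat every mode as harmonic and you arrive at a barrier of 31.9 kcal/mol at ωB97M-V/def2-TZVP//B3LYP-D3(BJ)/def2-SVP in the gas phase, in free energy (harmonic, 1 atm), above the separated molecules. Here, going from electronic energy to free energy (harmonic, 1 atm) at B3LYP-D3(BJ)/def2-SVP in the gas phase raises the barrier, counted from the separated molecules, by 12.3 kcal/mol. What if the low modes are handled after Grimme? Then the step shows a barrier of 33.3 kcal/mol at ωB97M-V/def2-TZVP//B3LYP-D3(BJ)/def2-SVP in the gas phase, in free energy (low modes after Grimme, 1 atm), above the separated molecules. In the same way, going from electronic energy to free energy (low modes after Grimme, 1 atm) at B3LYP-D3(BJ)/def2-SVP in the gas phase raises the barrier, counted from the separated molecules, by 13.7 kcal/mol.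

Now take the other standard state. The harmonic treatment gives a barrier of 30.1 kcal/mol at ωB97M-V/def2-TZVP//B3LYP-D3(BJ)/def2-SVP in the gas phase, in free energy (harmonic, 1 M), above the separated molecules, and going from electronic energy to free energy (harmonic, 1 M) at B3LYP-D3(BJ)/def2-SVP in the gas phase raises the barrier, counted from the separated molecules, by 10.5 kcal/mol. With the Grimme treatment you find a barrier of 31.4 kcal/mol at ωB97M-V/def2-TZVP//B3LYP-D3(BJ)/def2-SVP in the gas phase, in free energy (low modes after Grimme, 1 M), above the separated molecules, and going from electronic energy to free energy (low modes after Grimme, 1 M) at B3LYP-D3(BJ)/def2-SVP in the gas phase raises the barrier, counted from the separated molecules, by 11.8 kcal/mol.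

Hold the structures still now and change only the method. Keeping the structures of the saddle point and of the minima on both sides as B3LYP-D3(BJ)/def2-SVP gave them, the barrier in electronic energy above the separated molecules in the gas phase is 14.2 kcal/mol at B3LYP-D3(BJ)/def2-SVP, 17.0 kcal/mol at PBE0-D3(BJ)/def2-TZVP, 17.9 kcal/mol at ωB97X-D/def2-SVP and 19.6 kcal/mol at ωB97M-V/def2-TZVP. How far does each method stand from the one that made the geometry? From B3LYP-D3(BJ)/def2-SVP to PBE0-D3(BJ)/def2-TZVP//B3LYP-D3(BJ)/def2-SVP the barrier, counted from the separated molecules, rises by 2.8 kcal/mol; both barriers are in electronic energy in the gas phase. Likewise, from B3LYP-D3(BJ)/def2-SVP to ωB97X-D/def2-SVP//B3LYP-D3(BJ)/def2-SVP the barrier, counted from the separated molecules, rises by 3.7 kcal/mol; both barriers are in electronic energy in the gas phase.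

Last come the continuum models, two for each of two solvents. Going from the gas phase to a conductor-like polarizable continuum model of acetonitrile at B3LYP-D3(BJ)/def2-SVP, in electronic energy, raises the barrier, counted from the separated molecules, by 1.2 kcal/mol. With the second model, going from the gas phase to the SMD (solvation model based on density) continuum model of acetonitrile at B3LYP-D3(BJ)/def2-SVP, in electronic energy, moves the barrier, counted from the separated molecules, by 0.1 kcal/mol: the two values count as about the same. Turn to the other solvent. Going from the gas phase to a conductor-like polarizable continuum model of toluene at B3LYP-D3(BJ)/def2-SVP, in electronic energy, moves the barrier, counted from the separated molecules, by 0.8 kcal/mol: the two values count as about the same. Again with the second model, going from the gas phase to the SMD (solvation model based on density) continuum model of toluene at B3LYP-D3(BJ)/def2-SVP, in electronic energy, moves the barrier, counted from the separated molecules, by 0.4 kcal/mol: the two values count as about the same.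

Where does the step lead? The path ends with a -71.2 kcal/mol reaction energy at B3LYP-D3(BJ)/def2-SVP in the gas phase, in electronic energy, between the minima at the two ends of the path. It also shows a -72.9 kcal/mol reaction energy at ωB97M-V/def2-TZVP//B3LYP-D3(BJ)/def2-SVP in the gas phase, in electronic energy, between the minima at the two ends of the path.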